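`O=[C:8]=[CH:5]Cl.Fc1ccc([CH:2]=[O:1])cc1>>O=[C:8]1[C@@H:5](Cl)[C@@H:2](c2ccc(F)cc2)[O:1]1`

`O=[C:8]=[CH:5]Cl.c1csc([CH:2]=[O:1])c1>>O=[C:8]1[C@H:5](Cl)[C@H:2](c2cccs2)[O:1]1`

The two reactions shown share their class: either one, taken from left to right as drawn, is a [2+2] cycloaddition of a ketene with a carbonyl compound to a beta-lactone.

The 4-fluorophenyl member and the 2-thienyl member start from one and the same ketene, in which C5 carries chlorine and hydrogen and C8 carries the carbonyl oxygen. On the left-hand side of each reaction, this ketene stands as a separate molecule beside an aldehyde, whose carbonyl group is C2 and O1. On the right-hand side stands a single molecule built around a four-membered ring. The atoms of that ring are O1, C2, C5 and C8. The right-hand side has two bonds that the left-hand side lacks: the new bond C5-C2 joins the two carbons, and the new bond C8-O1 joins the ketene's carbonyl carbon to the aldehyde oxygen. C5-C8 drops to a single bond, and C2-O1 drops to a single bond, so both atom pairs remain joined and no link between atoms is gone. The one group changed is the group on C2, a 4-fluorophenyl ring in one member and a 2-thienyl ring in the other. On both sides it sits directly on an atom whose bonds change: the aldehyde carbon on the left, the ring carbon on the right. Within the group, fluorine stands opposite the point of attachment, and sulfur stands next to the attached carbon.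

A reaction energy is, for both members, the difference between the separate, relaxed molecules of the two sides, left-hand side subtracted from right-hand side; lower means more negative or less positive, and a lower member is named only where the two differ by more than 1.0 kcal/mol; structures are not part of the comparison: reactants and products are the gas-phase ones in both media; only the medium changes; the reaction energies stay electronic and at B3LYP-D3(BJ)/def2-SVP.

In the gas phase, -32.1 kcal/mol is computed as the reaction energy of the 4-fluorophenyl member, -30.8 kcal/mol as that of the 2-thienyl member; the two differ by 1.3 kcal/mol, with the 4-fluorophenyl member the lower.

The 4-fluorophenyl member's reaction energy in a conductor-like polarizable continuum model of toluene amounts to -32.6 kcal/mol, the 2-thienyl member's to -31.1 kcal/mol: the 4-fluorophenyl member is lower in reaction energy by 1.5 kcal/mol.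

The difference, the 2-thienyl member's reaction energy less the 4-fluorophenyl member's, is itself a reaction energy: that of a formal exchange, the 2-thienyl member's reaction run forwards and the 4-fluorophenyl member's run backwards.

The 4-fluorophenyl member's reaction energy shifts by -0.5 kcal/mol between the gas phase and the conductor-like model of toluene; the 2-thienyl member's shifts by -0.3 kcal/mol; the difference between the two changes by 0.2 kcal/mol, from +1.3 kcal/mol to +1.5 kcal/mol.

Within the class (461 counted pairs from 357 reactions), the median shift of a reaction energy is 0.2 kcal/mol in size, the median change of a difference 0.2 kcal/mol; eight in ten differences change by 0.4 kcal/mol or less; 393 pairs can be ranked in the gas phase, and in the conductor-like model of toluene the ranking is unchanged in 387, reversed in none and lost, as too close, in 6; this pair was itself counted.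

If a further pair from the class is to be judged, estimate the difference in the conductor-like model of toluene by the one in the gas phase; eight times out of ten the two lie within 0.4 kcal/mol; in 387 of the 393 ranked pairs the lower member stays the same; for a single reaction energy the median shift, 0.2 kcal/mol, is not above the 0.2 kcal/mol by which a difference changes; whether the continuum model is right in itself, these counts do not say.

For this pair the rule is off by 0.2 kcal/mol, a miss within the 0.4 kcal/mol that covers eight pairs in ten; in the gas phase as in the conductor-like model of toluene, the lower reaction energy belongs to the 4-fluorophenyl member.

How often such an estimate holds was counted on some computed cases of the class; for further cases it may hold less often.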